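In `CC(=O)[C:4]#[N+:3][O-:2].c1csc([CH:8]=[O:9])c1>>CC(=O)[C:4]1=[N:3][O:2][C@@H:8](c2cccs2)[O:9]1`, an acetyl group sits directly on C4, the carbon end of the nitrile oxide, and a thiophene ring, attached through the ring carbon next to sulfur, sits directly on C8, the aldehyde carbon, which also carries one hydrogen. As drawn, from left to right, this step is a 1,3-dipolar cycloaddition of a nitrile oxide to a carbonyl group. In the nitrile oxide, C4 is triple-bonded to N3, N3 bears the formal positive charge, and O2, the terminal atom, bears the formal negative charge. The aldehyde contributes its C8-O9 double bond. Two bonds form: C4-O9 joins the carbon end of the nitrile oxide to the carbonyl oxygen, and O2-C8 joins the oxygen end to the carbonyl carbon. C8-O9 drops to a single bond, and C4-N3, drawn triple in the reactant, is drawn double in the product. The formal charges on N3 and O2 are absent from the product as drawn. New in the product is a ring of C4, N3, O2, C8 and O9, in which C4 carries the acetyl group and C8, a stereocentre drawn with one configuration, carries hydrogen and the thiophene ring. The geometries come from B3LYP-D3(BJ)/def2-SVP; the barriers, electronic energies in the gas phase, count from the separated molecules. The barrier of this step: 15.3 kcal/mol at B3LYP/def2-SVP; 8.7 kcal/mol at B3LYP-D3(BJ)/def2-SVP; the move, -6.6 kcal/mol. In its class, 74 steps computed alike, the same change comes to -5.5 kcal/mol in the median and to between -6.6 kcal/mol and -4.8 kcal/mol in eight of ten: this step lies at the lower edge of that span. The barrier at B3LYP-D3(BJ)/def2-SVP of a next step computed alike is estimated by its barrier at B3LYP/def2-SVP with the class's median added, give or take 1.1 kcal/mol: of the steps counted, eight of ten or more bear that out. With no median added, this step's two barriers, 15.3 kcal/mol and 8.7 kcal/mol, are 6.6 kcal/mol apart; the class's median added gives a sum of 9.8 kcal/mol, 1.1 kcal/mol away: within the allowance. The 74 steps counted do not include this step.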